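Study notes on one step: `[c:5]1(ncc(N2CCNCCC2)cc1OC)[Cl:3].c1cccc[c:6]1[O-:2]>>N1CCN(c2cn[c:5](c(OC)c2)[O:2][c:6]2ccccc2)CCC1.[Cl-:3]`.

The forecaster's first thought on seeing the structures was that a delocalised oxygen nucleophile and a chloride leaving group should give a single transition state with no addition intermediate. The forecaster reasoned that the ring nitrogen next to C5 would be the main activator and would take up the charge. The forecaster judged that the neighbouring methoxy group and the ring amino group would work against it. The forecaster expected only a moderate penalty from the amino group. The forecaster thought of phenoxide as a weak nucleophile that would have to give up much of its delocalisation at the saddle point. The forecaster argued that ion-dipole attraction and the polarisability of this fairly large substrate would offset much of that cost. It concluded that the transition state would lie above the separated molecules. The forecaster reasoned that chloride would be the more stable anion, so the reaction should be moderately exothermic and the transition state fairly central. The forecaster pictured C5-Cl3 stretched at the saddle point and C5-O2 somewhat longer than in the product.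

As drawn, the step is an attack of an anion at a halogen-bearing aromatic carbon.

Back to the drawing. The substrate has a six-membered ring with one nitrogen, and C5 bears Cl3 between that nitrogen and the ring carbon carrying the methoxy group. A seven-membered ring with two nitrogens is attached to the six-membered ring through one of them. The phenoxide carries its formal negative charge on O2, and O2 is bonded to C6. In the product O2 bridges C5 and C6, and Cl3 has left as chloride. C5-O2 forms and C5-Cl3 breaks.

OrbMol v2 (a neural network potential) yielded geometries and energies. For these notes, barriers start from the separate molecules, as gas-phase electronic energy, save where noted.

For the height of the step, the calculation yields an 8.7 kcal/mol barrier. The blind forecast of 5.0 kcal/mol for the barrier turned out 3.7 kcal/mol too low. One starting conformer lies behind the barrier.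

Now the bonds themselves. For this part, bond orders (Wiberg) and charges are those of GFN2-xTB. The saddle point has a C5-O2 bond order of 0.58 in the transition structure and a C5-Cl3 bond order of 0.85, beside a C6-O2 bond order of 1.15.

Lengths next, the new carbon-oxygen bond to begin with. The optimised structures give C5-O2 measuring 1.39 Å at the path's product end and C5-O2 measuring 1.69 Å in the transition structure. The forecast of 1.84 Å for C5-O2 turned out 0.15 Å too long.

The carbon-chlorine bond remains. Here the structures give a C5-Cl3 distance of 1.75 Å at the path's start and C5-Cl3 measuring 1.82 Å in the transition state. The forecast of 2.12 Å for C5-Cl3 ended up 0.30 Å too long. The potential aims to copy ωB97M-V/def2-TZVPD. One shift fitted to DFT on steps of this kind lowered the energy of the saddle point by three tenths of a kcal/mol.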